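`CC(C)(C)[N+:8](=[CH2:2])[O-:1].CC[C:5]#[CH:6]>>CC[C:5]1=[CH:6][O:1][N:8](C(C)(C)C)[CH2:2]1`

`CC(C)(C)[N+:8](=[CH2:2])[O-:1].COC[C:5]#[CH:6]>>COC[C:5]1=[CH:6][O:1][N:8](C(C)(C)C)[CH2:2]1`

Each of the two reactions drawn here, read from left to right, is a 1,3-dipolar cycloaddition of a nitrone to an alkyne.

Both reactions start from the same nitrone, with a tert-butyl group on N8, a methylene carbon C2 double-bonded to N8, and O1 on N8; N8 carries the positive formal charge and O1 the negative one. Each partner is a terminal alkyne: C6 holds a hydrogen, and C5 holds the group that differs. Two new bonds form: C2-C5 joins the methylene end of the nitrone to the substituted alkyne carbon, and O1-C6 joins the oxygen to the alkyne carbon with the hydrogen. C2-N8 drops to a single bond, and C5-C6 drops from a triple to a double bond. No atom leaves. The ethyl member has an ethyl group on C5, and the methoxymethyl member has a methoxymethyl group there. That group sits directly on an atom that gains a bond. In both, the carbon attached to C5 is a methylene; it carries a methyl in the ethyl member and a methoxy group in the methoxymethyl member. Each product is a neutral five-membered ring of O1, N8, C2, C5 and C6, with the double bond between C5 and C6, the tert-butyl group still on N8, and the member's group still on C5.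

The zero of both barriers is the separated molecules; all barriers here are electronic energies in the gas phase; gaps of 1.0 kcal/mol or less are left uncalled; each structure is the one optimised at B3LYP-D3(BJ)/def2-SVP, whatever the level of its energy.

At B3LYP-D3(BJ)/def2-SVP the barrier is 10.2 kcal/mol for the ethyl member and 6.6 kcal/mol for the methoxymethyl member: the methoxymethyl member has the lower barrier, by 3.6 kcal/mol.

At ωB97M-V/def2-TZVP one finds a barrier of 15.3 kcal/mol for the ethyl member and of 12.2 kcal/mol for the methoxymethyl member: the methoxymethyl member has the lower barrier, by 3.1 kcal/mol.

Set against B3LYP-D3(BJ)/def2-SVP, ωB97M-V/def2-TZVP moves the ethyl member's barrier by +5.1 kcal/mol and the methoxymethyl member's by +5.6 kcal/mol; the methoxymethyl member's barrier less the ethyl member's makes a gap of -3.6 kcal/mol before the change and of -3.1 kcal/mol after, a move of 0.5 kcal/mol.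

Over 326 counted pairs, made of 329 reactions of this class, 4.8 kcal/mol is the median size of a barrier's move and 0.5 kcal/mol that of a gap's; eight of ten gaps move by 0.9 kcal/mol or less; of the 221 pairs whose gap is called at B3LYP-D3(BJ)/def2-SVP, the order at ωB97M-V/def2-TZVP is the same in 181, the reverse in 1 and too close to call in 39; this pair is one of those counted.

Where a further pair of the class comes in, the gap at B3LYP-D3(BJ)/def2-SVP stands for the gap at ωB97M-V/def2-TZVP, give or take 0.9 kcal/mol in eight cases of ten; a single barrier is another matter: its median move, 4.8 kcal/mol, is at least twice the gap's, 0.5 kcal/mol; how true either level is lies outside these numbers.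

For this pair the gap's move is 0.5 kcal/mol: within the 0.9 kcal/mol that covers eight cases of ten; the order of the two holds, with the methoxymethyl member the lower at B3LYP-D3(BJ)/def2-SVP as at ωB97M-V/def2-TZVP.

How often such an estimate holds was counted on some computed cases of the class; for further cases it may hold less often.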